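`CO[C:7]1=[N:3][C@H:5](c2cccc([N+](=O)[O-])c2)[CH2:9]1`

The four-membered ring of the reactant holds C7, N3, C5 and C9. C7 carries a methoxy group and a double bond to N3; C5 carries one hydrogen and a meta-nitrophenyl group; C9 is a methylene group linking C5 to C7. The step as drawn runs `CO[C:7]1=[N:3][C@H:5](c2cccc([N+](=O)[O-])c2)[CH2:9]1>>CO[C:7](/[N:3]=[CH:5]/c1cccc([N+](=O)[O-])c1)=[CH2:9]`. As drawn, from left to right, this step is a four-electron ring opening of a 1-azetine. Read side against side, C9-C5 breaks and the ring opens. C9-C7 rises to a double bond, C7-N3 drops to a single bond and N3-C5 rises to a double bond. The methoxy group stays on C7 and the meta-nitrophenyl group on C5, so the product is an open chain with a methylene end on C7 and with N3 bonded to both C7 and C5.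

The saddle point of this step and the minima on both sides were optimised at B3LYP-D3(BJ)/def2-SVP, and every other level here is a single point on those geometries. What value does the barrier take at the geometry's own level, and what value at each single point? What do the reaction energies come to, and how far does each single-point barrier stand from the value at the geometry's own level?

Energies are given in electronic energy at B3LYP-D3(BJ)/def2-SVP in the gas phase, unless something else is named, and a barrier is counted from the reactant at its lowest located minimum. For the ring opening, the calculation arrives at a barrier in electronic energy above the reactant at its lowest located minimum at B3LYP-D3(BJ)/def2-SVP in the gas phase that comes to 29.5 kcal/mol. The first single point carries a barrier in electronic energy above the reactant at its lowest located minimum at ωB97X-D/def2-SVP//B3LYP-D3(BJ)/def2-SVP in the gas phase that comes to 36.4 kcal/mol. The second single point carries a barrier in electronic energy above the reactant at its lowest located minimum at ωB97X-D/6-311+G(d,p)//B3LYP-D3(BJ)/def2-SVP in the gas phase that comes to 35.7 kcal/mol.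

Now the reaction energies. The two sides of the step are separated by a reaction energy in electronic energy between the separate, relaxed molecules of the two sides at B3LYP-D3(BJ)/def2-SVP in the gas phase that comes to -5.2 kcal/mol. The first single point carries a reaction energy in electronic energy between the separate, relaxed molecules of the two sides at ωB97X-D/def2-SVP//B3LYP-D3(BJ)/def2-SVP in the gas phase that comes to 2.3 kcal/mol. The second carries a reaction energy in electronic energy between the separate, relaxed molecules of the two sides at ωB97X-D/6-311+G(d,p)//B3LYP-D3(BJ)/def2-SVP in the gas phase that comes to 2.7 kcal/mol.

The barriers can now be set against the geometry's own level, one single point at a time. For the first, in electronic energy in the gas phase, the change from B3LYP-D3(BJ)/def2-SVP to ωB97X-D/def2-SVP//B3LYP-D3(BJ)/def2-SVP raises the barrier, counted from the reactant at its lowest located minimum, by 6.9 kcal/mol. For the second, in electronic energy in the gas phase, the change from B3LYP-D3(BJ)/def2-SVP to ωB97X-D/6-311+G(d,p)//B3LYP-D3(BJ)/def2-SVP raises the barrier, counted from the reactant at its lowest located minimum, by 6.2 kcal/mol.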